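We start at the board with the ring as drawn, `CCc1ccc(-[c:1]2[n:4][s:2][c:9](=O)[o:5]2)cc1`. C1 carries the para-ethylphenyl group and is bonded to N4 and O5. C9 carries a carbonyl oxygen and sits between S2 and O5. N4 is bonded to S2. The ring holds five atoms, and the ethyl group stands at the far side of the benzene ring.

Now we write the whole step on the board: `CCc1ccc(-[c:1]2[n:4][s:2][c:9](=O)[o:5]2)cc1>>CCc1ccc([C:1]#[N+:4][S-:2])cc1.O=[C:9]=[O:5]`. The step drawn here, read from left to right, is a loss of carbon dioxide from a 1,3,4-oxathiazol-2-one to a nitrile sulfide. Two ring bonds break in the drawing, C1-O5 and S2-C9. C9 leaves with O5 and its carbonyl oxygen as carbon dioxide, and N4 stays bonded to C1 and S2 in the other fragment.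

Before any number, we ask what the structures alone would suggest. The forecaster judged S2-C9 to be long and comparatively weak, and it judged C1-O5 to be shorter and stronger. One would expect S2-C9 to go readily, since C9 could relax toward carbon dioxide with O5 still attached. The forecaster concluded that S2-C9 would change before C1-O5. The transition state should sit midway along the path, since some ring opening would have to come before the strong carbon-oxygen bond gave way. The forecaster assumed that the path would run in one stage with no hidden intermediate. The forecaster reasoned that this fragmentation would need sustained heating, and it inferred a barrier height from that.

We walk the path from the reactant end now. Barriers are counted from the minimum at the reactant end of the path; unless something else is named they are given in electronic energy, in the gas phase, at B3LYP-D3(BJ)/def2-SVP. Charges are IAO charges and bond orders are Wiberg bond orders in the IAO basis. Our two bonds to watch are C1-O5 and S2-C9. 2% into the stretch of the path in which the bonds change, the electronic energy at B3LYP-D3(BJ)/def2-SVP in the gas phase stands at 6.0 kcal/mol above the minimum at the reactant end of the path; C1-O5 is 1.46 Å long (bond order 0.95), S2-C9 is 1.84 Å long (0.98).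

Do the two ring bonds change together or one after the other? C1-O5 reaches half of its change at 32% of the stretch of the path in which the bonds change, and S2-C9 reaches half of its change at 48% of that stretch. On the sequence, the blind forecast that S2-C9 would change before C1-O5 along the path does not hold: along the path C1-O5 changes before S2-C9.

Where does the transition state lie? The transition state comes at 48% of the stretch of the path in which the bonds change. The blind forecast that the transition state would be central does not hold: judged by how far the bond changes have come at the transition state, 62% on average (under 40% early, over 60% late), the transition state is late; the per cent of the stretch says where it lies on the way, which is another measure.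

How high is the saddle point? The calculation gives a 41.0 kcal/mol barrier in electronic energy above the minimum at the reactant end of the path at ωB97M-V/def2-TZVP//B3LYP-D3(BJ)/def2-SVP in the gas phase. Beside that value we write a 33.5 kcal/mol barrier in electronic energy above the minimum at the reactant end of the path at B3LYP-D3(BJ)/def2-SVP in the gas phase. The blind forecast of 32.0 kcal/mol for the barrier in electronic energy above the minimum at the reactant end of the path at B3LYP-D3(BJ)/def2-SVP in the gas phase lies 1.5 kcal/mol under the calculated value and counts as a hit.

As for the shape of the path, the blind forecast that the path would run in one stage holds: the path has a single stage.

We return to C1-O5 and S2-C9 once more. 49% into the stretch of the path in which the bonds change, the electronic energy at B3LYP-D3(BJ)/def2-SVP in the gas phase stands at 33.5 kcal/mol above the minimum at the reactant end of the path; C1-O5 is 2.07 Å long (bond order 0.25), S2-C9 is 2.20 Å long (0.51). The point at 49% of that stretch is not the path's end: its energy stands 25.0 kcal/mol above the minimum at the product end of the path. For the step as a whole we write down an 8.5 kcal/mol reaction energy in electronic energy between the minima at the two ends of the path at B3LYP-D3(BJ)/def2-SVP in the gas phase.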